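In `C[C:4]1=[CH:7]CC[CH:1]=[CH:2]1.N#C[C:9]#[C:3]C#N>>C[C:4]1=[CH:2][C@@H:1]2CC[C@H:7]1[C:9](C#N)=[C:3]2C#N` the bonds to be made are C7-C9 and C1-C3, and each of C7-C4, C2-C1 and C9-C3 has to give up one pi bond.

The step drawn here, read from left to right, is a Diels-Alder reaction with an alkyne as the dienophile.

The diene is `C[C:4]1=[CH:7]CC[CH:1]=[CH:2]1`: a six-membered carbon ring with double bonds at C7-C4 and C2-C1, linked by the single bond C4-C2. Its other two ring atoms are methylene groups, bonded to each other, one on C7 and one on C1. C4 carries a methyl group, and C2, C7 and C1 carry one hydrogen each, so the two ends of the diene differ: C7 has the methyl-bearing carbon as its neighbour, C1 has C2. The alkyne is `N#C[C:9]#[C:3]C#N`, with C9 and C3 joined by the triple bond and one cyano group on each of them. As drawn, the two alkyne carbons are alike, and the labels pair C9 with C7 and C3 with C1.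

C7-C9 forms at one end of the diene and C1-C3 forms at the other. C7-C4 drops to a single bond, C2-C1 drops to a single bond, C4-C2 rises to a double bond and C9-C3 drops to a double bond. No bond breaks outright. The product is `C[C:4]1=[CH:2][C@@H:1]2CC[C@H:7]1[C:9](C#N)=[C:3]2C#N`, a bicyclic skeleton in which three two-carbon bridges link C7 and C1: the methylene pair, C4 with C2, and C9 with C3. C7 and C1 now each bear one hydrogen and are drawn as stereocentres, C4 keeps its methyl group on the new double bond, and each cyano group stays on its carbon of the double bond between C9 and C3.

Both barriers are electronic energies in the gas phase, counted from the separated molecules, on geometries from B3LYP-D3(BJ)/def2-SVP. From B3LYP-D3(BJ)/def2-SVP to ωB97M-V/def2-TZVP this step's barrier goes from 8.0 kcal/mol to 13.1 kcal/mol: by +5.1 kcal/mol. That move has a median of +5.5 kcal/mol in its class (78 steps computed alike) and runs from +3.9 kcal/mol to +7.8 kcal/mol in eight of ten: this step lies inside that span. What to allow for on a next step of this class computed alike: 2.3 kcal/mol around the barrier at B3LYP-D3(BJ)/def2-SVP with the class's median added, as in eight of ten or more of these steps. For this step too the sum came within the allowance: 13.5 kcal/mol, 0.4 kcal/mol from its barrier at ωB97M-V/def2-TZVP.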